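Take the reaction as drawn, `Clc1cccc(-c2cccc[n:7]2)c1.C[C:5](=[O:6])[O:9][OH:4]>>Clc1cccc(-c2cccc[n+:7]2[O-:4])c1.C[C:5]([OH:6])=[O:9]`, and list the bonds that have to be made and broken. N7-O4 forms and H4-O6 forms, while O4-H4 breaks and O4-O9 breaks. Two bonds form, then, and two break. What about C5? O9-C5 rises to a double bond and C5-O6 drops to a single bond. Check this on the drawing: on the left O4 carries H4 and is joined to O9, and on the right O4 stands on N7 while the former H4 stands on O6. The step drawn here, read from left to right, is an oxidation of a pyridine at nitrogen to its N-oxide by a peracid.

Now you want one number for this step, the barrier. How high is it? Which energy goes into that number, and from which zero do you count it? One saddle point can carry several numbers, all of them correct, and you will meet them here side by side.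

Let us fix a home base: unless the sentence names something else, read every energy as electronic energy at ωB97M-V/def2-TZVP on geometries from B3LYP-D3(BJ)/def2-SVP in the gas phase and every barrier as measured from the separated molecules. On that footing the calculation finds a barrier of 22.9 kcal/mol above the separated molecules, in electronic energy at ωB97M-V/def2-TZVP//B3LYP-D3(BJ)/def2-SVP in the gas phase.

Walk on through the kinds of energy, beginning from this bare value. Zero-point energy is the vibrational energy that a molecule keeps in its lowest vibrational state. What becomes of the barrier once you include it? You arrive at a barrier of 22.7 kcal/mol above the separated molecules, in electronic energy with zero-point energy at ωB97M-V/def2-TZVP//B3LYP-D3(BJ)/def2-SVP in the gas phase. Enthalpy is the next stop, and there you have a barrier of 22.6 kcal/mol above the separated molecules, in enthalpy at ωB97M-V/def2-TZVP//B3LYP-D3(BJ)/def2-SVP in the gas phase. And free energy? With the harmonic treatment the saddle point stands at a barrier of 35.7 kcal/mol above the separated molecules, in free energy (harmonic, 1 atm) at ωB97M-V/def2-TZVP//B3LYP-D3(BJ)/def2-SVP in the gas phase. Handle the low modes after Grimme and you have a barrier of 36.4 kcal/mol above the separated molecules, in free energy (low modes after Grimme, 1 atm) at ωB97M-V/def2-TZVP//B3LYP-D3(BJ)/def2-SVP in the gas phase. Now swap the standard state. The harmonic treatment then brings a barrier of 33.8 kcal/mol above the separated molecules, in free energy (harmonic, 1 M) at ωB97M-V/def2-TZVP//B3LYP-D3(BJ)/def2-SVP in the gas phase, and the Grimme treatment brings a barrier of 34.5 kcal/mol above the separated molecules, in free energy (low modes after Grimme, 1 M) at ωB97M-V/def2-TZVP//B3LYP-D3(BJ)/def2-SVP in the gas phase.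

From where have you been counting all this time? From the separated molecules. The two partners also form a complex, and that complex is the minimum at the reactant end of the path. Start your count there and you have a barrier of 32.5 kcal/mol above the complex of the two partners, in electronic energy at ωB97M-V/def2-TZVP//B3LYP-D3(BJ)/def2-SVP in the gas phase. For free energy, the same zero brings a barrier of 32.1 kcal/mol above the complex of the two partners, in free energy (harmonic, 1 M) at ωB97M-V/def2-TZVP//B3LYP-D3(BJ)/def2-SVP in the gas phase.

How far apart do the two zeros lie? Counted from the complex of the two partners the barrier in electronic energy at B3LYP-D3(BJ)/def2-SVP in the gas phase is 13.8 kcal/mol higher than counted from the separated molecules. One caution: in a basis of this size each partner borrows the other's basis functions once the two are close, which lowers the complex and the transition state by a few kcal/mol against the separated molecules (basis-set superposition).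

Where does the step lead? The step has a reaction energy of -26.3 kcal/mol between the minima at the two ends of the path, in electronic energy at ωB97M-V/def2-TZVP//B3LYP-D3(BJ)/def2-SVP in the gas phase. The path has a reaction energy of -29.6 kcal/mol between the minima at the two ends of the path, in electronic energy at B3LYP-D3(BJ)/def2-SVP in the gas phase.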